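`Fc1c(F)c(F)c([S@@:6]([CH2:8][CH:1]=[CH2:9])=[O:5])c(F)c1F`

S6 carries three groups in the drawing: the oxygen O5, a pentafluorophenyl ring and an allyl chain. The chain hangs on sulfur through its methylene carbon C8, C1 is the middle carbon, and C9 is the alkene end, which bears only hydrogen. Drawn out, the step is `Fc1c(F)c(F)c([S@@:6]([CH2:8][CH:1]=[CH2:9])=[O:5])c(F)c1F>>Fc1c(F)c(F)c([S:6][O:5][CH2:9][CH:1]=[CH2:8])c(F)c1F`. The step drawn here, read from left to right, is a [2,3]-sigmatropic rearrangement of an allylic sulfoxide or selenoxide (the Mislow-Evans type).

Comparing the two sides, C9-O5 forms and C8-S6 breaks. C1-C8 rises to a double bond, C9-C1 drops to a single bond, and S6-O5 drops to a single bond too. The oxygen ends up on the other end of the chain, and sulfur keeps the oxygen and the ring. The reacting atoms form a ring of five atoms at the transition state. For what comes next, bond orders are Wiberg bond orders in the IAO basis and charges are IAO charges, at B3LYP-D3(BJ)/def2-SVP.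

The forecaster reasoned that the pentafluorophenyl group should pull electron density from sulfur and make cleavage of the carbon-sulfur bond easier. It argued that the sulfinyl oxygen would stay nucleophilic enough to attack the alkene end. The barrier was expected near the lower end of what shifts of this type show. The forecaster pictured the long, polarizable C8-S6 bond stretching readily. C9-O5 was expected to stay at a long distance, far from its final single-bond length. The forecaster concluded that C8-S6 would be further along than C9-O5 at the transition state.

The calculation locates the saddle point with a single imaginary frequency of 254i cm-1. Its two key distances are lengths of 2.15 Å for C9-O5 and 2.46 Å for C8-S6 at the transition state. On the reactant side the bond to sulfur starts at C8-S6 at 1.89 Å at the reactant end of the path, and on the product side the new bond settles at C9-O5 at 1.44 Å at the product end of the path. On the new bond, the blind forecast of 2.05 Å for C9-O5 at the transition state was 0.10 Å too short, which counts as a hit. The forecast of 2.35 Å for C8-S6 was 0.11 Å too short, which counts as a hit.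

How far has each bond come? C9-O5 has made 31% of its change in bond order, and C8-S6 has made 57% of its change in bond order. The saddle point itself has a bond order of 0.31 for C9-O5 and a bond order of 0.34 for C8-S6. The blind forecast that C8-S6 would be further along than C9-O5 at the transition state holds: at the transition state, C9-O5 is less advanced than C8-S6. The rest of the ring shows a bond order of 1.45 for C1-C8 at the transition state, a bond order of 1.51 for C9-C1 and a bond order of 1.20 for S6-O5. Over the whole path, along the path C8-S6 changes before C9-O5, and along the path the bonds change in one stage. On average the two forming and breaking bonds stand at 44% of their change in bond order at the transition state, and this is a central transition state.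

Now the price of getting there. For the energies, the setting, unless another is named: electronic energy, ωB97M-V/def2-TZVP//B3LYP-D3(BJ)/def2-SVP, the gas phase, with a barrier measured from the reactant at its lowest located minimum. The climb comes out as a 23.8 kcal/mol barrier at ωB97M-V/def2-TZVP//B3LYP-D3(BJ)/def2-SVP in the gas phase, in electronic energy, above the reactant at its lowest located minimum. The blind forecast of 22.0 kcal/mol for the barrier in electronic energy above the reactant at its lowest located minimum at ωB97M-V/def2-TZVP//B3LYP-D3(BJ)/def2-SVP in the gas phase was 1.8 kcal/mol too low, which counts as a hit. Where does the step end? The product sits at a reaction energy of -4.1 kcal/mol at ωB97M-V/def2-TZVP//B3LYP-D3(BJ)/def2-SVP in the gas phase, in electronic energy, between the reactant and the product, each at its lowest located minimum.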